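Bonds to make and break, by atom label, for this one: `C[C:3]#[N+:7][N-:1]/[C:4](C)=[N:6]/C(F)(F)F>>C[c:3]1[n:7][n:1][c:4](C)[n:6]1C(F)(F)F`. As drawn, from left to right, this step is a ring closure of an N-imidoyl nitrile imine to a 4H-1,2,4-triazole. C3-N6 is the new bond, the one connection between atoms that the drawing adds. Nothing is drawn as breaking outright. The left side is an open chain with no ring in it. At one end C3 is triple-bonded to N7, N7 carries the formal positive charge, and N1 next to it carries the formal negative charge. N1 is singly bonded to C4, and C4 is double-bonded to N6, the imine nitrogen. The right side is one neutral molecule, a five-membered ring of C3, N7, N1, C4 and N6, with no formal charges left on any atom. Closing that ring takes changes of drawn bond order as well as the new bond. C3-N7 goes from a triple bond to a double bond. C4-N6 drops to a single bond. N1-C4 rises to a double bond. N6 starts as a double-bonded imine nitrogen and ends as a ring nitrogen with single bonds only. At the reacting atoms, C3 carries a methyl group, C4 carries a methyl group, and N6 carries the trifluoromethyl group. The class is one in which one molecule becomes another; a single level serves throughout, B3LYP-D3(BJ)/def2-SVP in the gas phase, for geometries and harmonic frequencies too; both reaction energies are differences between the reactant and the product, each at its lowest located minimum, product side less reactant side; 298.15 K, every species an ideal gas at 1 atm. This step has an electronic reaction energy of -42.6 kcal/mol; in free energy it stands at -38.4 kcal/mol: a correction of +4.2 kcal/mol. Of this correction +1.0 kcal/mol is zero-point energy and thermal enthalpy and +3.2 kcal/mol the entropy term. For the 14,077 computed steps of whatever class in which one molecule becomes another, the largest with 26 non-hydrogen atoms, the correction has a median of 0.0 kcal/mol, and four in five lie between -1.7 kcal/mol and +2.8 kcal/mol; a step of an unknown class can go by its electronic reaction energy alone, give or take 2.8 kcal/mol. Within the class, over 33 counted steps, the correction has its median at +4.6 kcal/mol; +4.1 kcal/mol to +6.1 kcal/mol holds four of five; this step's own correction lies inside that range. The reaction energy in free energy of a further step of this class is estimated by its electronic reaction energy plus 4.6 kcal/mol, the margin being 1.5 kcal/mol, as far as that range reaches from the median; neither margin says how accurate a reaction energy is at this level: each measures the spread of the correction. Worked on this step, the rule by the count of molecules keeps -42.6 kcal/mol; computed: -38.4 kcal/mol; 4.2 kcal/mol apart, outside the count's margin of 2.8 kcal/mol. The class's rule, worked likewise: -42.6 kcal/mol plus 4.6 kcal/mol gives -38.0 kcal/mol, 0.4 kcal/mol from the computed -38.4 kcal/mol, inside the class's margin of 1.5 kcal/mol; of the two the class's rule lands nearer.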